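`C/[C:1](=[CH:5]/[C:4](C(F)(F)F)=[O:9])[O:3][C:2](=O)CC#N>>C[C:1](/[CH:5]=[C:4](/C(F)(F)F)[O:9][C:2](=O)CC#N)=[O:3]`

`CC(C)(C)[C:2](=O)[O:3]/[C:1](C)=[CH:5]\[C:4](C(F)(F)F)=[O:9]>>CC(C)(C)[C:2](=O)[O:9]/[C:4](C(F)(F)F)=[CH:5]\[C:1](C)=[O:3]`

One class holds both reactions shown: taken from left to right as drawn, either one is a 1,5-shift of an acyl group between the two oxygens of an enol ester of a 1,3-dicarbonyl compound.

One group separates the two structures: on the acyl carbon C2, the cyanomethyl member carries a cyanomethyl group, a methylene carbon bearing a cyano group, and the tert-butyl member carries a tert-butyl group, a quaternary carbon bearing three methyl groups. On the left-hand side of each reaction stands an enol ester. C1 bears a methyl group and O3 and is doubly bonded to C5; O3 links C1 to C2, which also carries a carbonyl oxygen of its own. C5 is joined to C4, a ketone carbon with O9 as its carbonyl oxygen and a trifluoromethyl group as its substituent. On the right-hand side stands the isomeric enol ester, with the acyl group on the other oxygen: O9 links C4 to C2, and C1 is a ketone carbon with O3 as its carbonyl oxygen. For both members the drawing reads the same way. The O9-C2 bond forms and the O3-C2 bond breaks. C4-C5 rises to a double bond and C1-O3 rises to a double bond, while O9-C4 drops to a single bond and C5-C1 drops to a single bond. The changed group stands on C2 on both sides, directly on an atom whose bonds change: C2 holds O3 on the left-hand side and O9 on the right-hand side. The cyano group of the cyanomethyl member and the three methyl groups of the tert-butyl member are each one carbon removed from C2.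

Which member has the lower, that is the more negative, reaction energy is said only for differences above 1.0 kcal/mol; the four reaction energies are electronic energies, computed for the gas phase; the structures of reactants and products were optimised once, at B3LYP-D3(BJ)/def2-SVP, and both levels use them; for both members the reaction energy is taken between the reactant and the product, each at its lowest located minimum, right-hand side less left-hand side. The reaction energies at B3LYP/def2-SVP are 0.9 kcal/mol (the cyanomethyl member) and -0.3 kcal/mol (the tert-butyl member); the two differ by 1.2 kcal/mol, with the tert-butyl member the lower. At B3LYP-D3(BJ)/def2-SVP the reaction energy of the cyanomethyl member is 0.9 kcal/mol and that of the tert-butyl member -0.1 kcal/mol; the two differ by 1.0 kcal/mol: too close to call. Subtracting the cyanomethyl member's reaction energy from the tert-butyl member's gives the energy of a formal exchange: the tert-butyl member's reaction forwards, the cyanomethyl member's backwards. On going from B3LYP/def2-SVP to B3LYP-D3(BJ)/def2-SVP the reaction energy of the cyanomethyl member shifts by 0.0 kcal/mol, the one of the tert-butyl member by +0.2 kcal/mol; the difference was -1.2 kcal/mol and becomes -1.0 kcal/mol: a change of 0.2 kcal/mol. From 235 reactions of this class 311 pairs were formed and counted: 0.3 kcal/mol is the median size of a difference's change, 0.6 kcal/mol that of a reaction energy's shift; in eight pairs out of ten the change is 1.0 kcal/mol or less; for the 104 pairs that can be ranked at B3LYP/def2-SVP, the ranking at B3LYP-D3(BJ)/def2-SVP is the same in 61, reversed in 2 and too close to call in 41; this pair is part of that count. In the case of one more pair from this class, carry the difference at B3LYP/def2-SVP over unchanged; eight times out of ten the difference at B3LYP-D3(BJ)/def2-SVP lies within 1.0 kcal/mol of that; the lower member stays the lower in 61 of 104 pairs that can be ranked; single reaction energies are shifted at least twice as much, 0.6 kcal/mol against 0.3 kcal/mol in the median; the 1.0 kcal/mol reflects how the differences scatter, not how accurate either level is. Carried over unchanged, this pair's difference would be off by 0.2 kcal/mol, within the 1.0 kcal/mol allowed; at B3LYP/def2-SVP the lower reaction energy belongs to the tert-butyl member; at B3LYP-D3(BJ)/def2-SVP the call is too close.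

How often such an estimate holds was counted on some computed cases of the class; for further cases it may hold less often.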